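All the forecaster could see was the drawing, the list of bonds that change, the level and the medium; it could see no number from the calculation. The drawing is `C[C@@H:3]1[N:2]([CH2:6]C#N)[CH2:5]1>>C/[CH:3]=[N:2]/[CH2:5][CH2:6]C#N`. On the left is a three-membered ring of N2, C3 and C5. C3 carries a methyl group, and N2 carries a cyanomethyl group through C6. On the right is an open chain, with the methyl group still on C3, then N2, C5, C6 and the cyano group. C3-C5 and N2-C6 break, C5-C6 forms, and C3-N2 rises to a double bond. In plain bench terms, the cyanomethyl group walks from N2 to C5 as the ring opens.

The forecaster thought that opening the ring would give energy back and that the new double bond would help. It reasoned that the ring carbon-carbon bond, which it mistook for a strong bond although ring strain weakens it, would have to be broken, along with the bond from nitrogen to the cyanomethyl group. It also argued that an alkyl group would migrate poorly. A concerted shift across four atoms should be very costly. So the forecaster judged the step costly and guessed a figure for the barrier. The forecaster expected C3-C5 to carry the largest stretch at the transition state, since that cleavage would start the process. It expected N2-C6 to be stretched somewhat less, with C5-C6 only partly formed. The forecaster reasoned that C3-C5, which it mistook for the strongest bond despite the ring strain, would be largely broken while the migration would still be under way, and it concluded that the transition state would sit centrally between reactant and product.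

Now the energies: the level is ωB97M-V/def2-TZVP//B3LYP-D3(BJ)/def2-SVP in the gas phase and the energies are given in electronic energy, unless something else is named; a barrier is counted from the minimum at the reactant end of the path. The step as a whole comes with a reaction energy of -18.1 kcal/mol in electronic energy between the minima at the two ends of the path at ωB97M-V/def2-TZVP//B3LYP-D3(BJ)/def2-SVP in the gas phase. The climb out of the ring comes to a 94.2 kcal/mol barrier in electronic energy above the minimum at the reactant end of the path at ωB97M-V/def2-TZVP//B3LYP-D3(BJ)/def2-SVP in the gas phase. The blind forecast of 55.0 kcal/mol for the barrier in electronic energy above the minimum at the reactant end of the path at ωB97M-V/def2-TZVP//B3LYP-D3(BJ)/def2-SVP in the gas phase was 39.2 kcal/mol too low.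

Take the ring bond: the calculation has C3-C5 at 1.49 Å at the reactant end of the path and C3-C5 at 1.50 Å at the transition state. The forecast of 2.15 Å for C3-C5 was 0.65 Å too long. For the other breaking bond, the optimised structures have N2-C6 at 1.45 Å at the reactant end of the path and N2-C6 at 1.94 Å at the transition state. The forecast of 1.95 Å for N2-C6 was 0.01 Å too long, which counts as a hit. The new bond appears with C5-C6 at 1.88 Å and C5-C6 at 1.54 Å at the product end of the path.

The saddle point itself has a single imaginary frequency of 656i cm-1, and the path runs in one stage. In that motion, C5-C6 makes up 50% of the stretching of the three forming and breaking bonds in the imaginary mode, and N2-C6 makes up 40% of the stretching of the three forming and breaking bonds in the imaginary mode. C3-C5 makes up 10% of the stretching of the three forming and breaking bonds in the imaginary mode.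

To see how each bond stands, note that by bond order is meant the Wiberg bond order in the IAO basis, by charge the IAO charge, at B3LYP-D3(BJ)/def2-SVP. The ring bond keeps a C3-C5 bond order of 0.91 at the transition state, and the computed structure pairs it with an N2-C6 bond order of 0.42. The new bond has a C5-C6 bond order of 0.52, and the ring nitrogen's bond to its neighbour has a C3-N2 bond order of 1.09. On the nitrogen atom we find N2 with a charge of -0.27 e at the reactant end of the path and N2 with a charge of -0.40 e at the transition state. C5-C6 has covered 53% of the way to its product bond order, and N2-C6 has covered 59% of the way to its product bond order. C3-C5 has covered 7% of the way to its product bond order. The three forming and breaking bonds have made 40% of their change in bond order on average. The blind forecast that the transition state would be central does not hold: this is an early transition state.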